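`[Cl:1][C:5][Cl:4].COC(=O)CC[C:6]#[CH:2]`

On the carbene carbon C5 sit two chlorine atoms, Cl1 and Cl4; on the alkyne carbon C6 sits a saturated chain that ends in a methyl ester, and on its neighbour C2 sits a single hydrogen. The reaction as drawn is `[Cl:1][C:5][Cl:4].COC(=O)CC[C:6]#[CH:2]>>COC(=O)CC[C:6]1=[CH:2][C@@:5]1([Cl:1])[Cl:4]`. As drawn, from left to right, this step is an addition of a singlet carbene to an alkyne (a cyclopropene forms).

One molecule, `[Cl:1][C:5][Cl:4]`, is dichlorocarbene: C5 carries the two chlorine atoms and has two bonds drawn to it. The other, `[CH:2]#[C:6]CCC(=O)OC`, is a terminal alkyne and a methyl ester, whose triple bond joins C2 and C6. C2 is the terminal carbon. From C6, two methylene groups lead along the chain to the carbonyl carbon of the ester group, and the single-bonded oxygen of the ester group carries the methyl group. Neither molecule carries a formal charge as drawn. The two alkyne carbons are differently substituted, one with hydrogen and one with carbon. Every bond that changes in the drawing lies among C2, C5 and C6; the bonds of the chain and of the ester group stay as they are.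

Two bonds must form, C5-C2 and C5-C6, and both start from the carbene carbon. In the same step, C2-C6 drops from a triple to a double bond. The product, `COC(=O)CC[C:6]1=[CH:2][C:5]1([Cl:1])[Cl:4]`, has a new three-membered ring made of C2, C5 and C6, with that double bond inside it: C5 now bears two ring bonds and both chlorine atoms, C2 bears its hydrogen, and C6 bears the chain.

Both barriers are electronic energies in the gas phase, counted from the complex of the two partners, on geometries from B3LYP-D3(BJ)/def2-SVP. From the separated molecules this step's barrier at M06-2X/def2-TZVP reads 0.1 kcal/mol; they first bind to a complex 2.7 kcal/mol below them, and from that complex the barriers here are counted. This step's barrier reads 2.8 kcal/mol at M06-2X/def2-TZVP and 3.4 kcal/mol at ωB97M-V/def2-TZVP, a move by +0.6 kcal/mol. In its class, 111 steps computed alike, the same change comes to +0.9 kcal/mol in the median and to between +0.4 kcal/mol and +1.6 kcal/mol in eight of ten: this step lies inside that span. What to allow for on a next step of this class computed alike: 0.7 kcal/mol around the barrier at M06-2X/def2-TZVP with the class's median added, as in eight of ten or more of these steps. On this step itself 2.8 kcal/mol with the median added gives 3.7 kcal/mol, 0.3 kcal/mol from the 3.4 kcal/mol at ωB97M-V/def2-TZVP: within that allowance; taken as it is, the barrier at M06-2X/def2-TZVP misses that at ωB97M-V/def2-TZVP by 0.6 kcal/mol; this step is one of the 111 steps counted.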